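`FC(F)(F)/[CH:5]=[CH:8]/[CH:7]=[CH2:2].CO/[CH:4]=[CH:6]/C#N`

Look at the two molecules as drawn. On the diene, C5 carries the trifluoromethyl group, and C2 is a bare methylene end. On the alkene, C4 carries the methoxy group and C6 carries the cyano group. Here is the reaction: `FC(F)(F)/[CH:5]=[CH:8]/[CH:7]=[CH2:2].CO/[CH:4]=[CH:6]/C#N>>CO[C@@H:4]1[C@H:5](C(F)(F)F)[CH:8]=[CH:7][CH2:2][C@H:6]1C#N`.

The step drawn here, read from left to right, is a Diels-Alder reaction.

Which bonds change? C2-C6 and C5-C4 form, and a six-membered ring closes. C7-C8 rises to a double bond, while C2-C7, C8-C5 and C6-C4 each drop to a single bond. The transition state is exo, with the cyano group as the reference group.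

What would you expect from these structures? The forecaster reasoned that the trifluoromethyl group would make the diene a poor donor, and that the methoxy group would moderate the alkene's acceptor strength. It reasoned that the frontier orbital gap would be wider for this pair. The forecaster argued that joining the methoxy carbon to the trifluoromethyl carbon should add a penalty. Three substituents on adjacent ring carbons should add to the barrier as well. The forecaster reasoned that turning two pi bonds into two sigma bonds would release much energy, and that lost conjugation between the cyano group and the alkene would take a small part back.

So how high is the climb? Start with the convention: unless something else is named, an energy here is an electronic energy at ωB97M-V/def2-TZVP on geometries from B3LYP-D3(BJ)/def2-SVP in the gas phase and a barrier is counted from the separated molecules. The calculation finds a 21.9 kcal/mol barrier in electronic energy above the separated molecules at ωB97M-V/def2-TZVP//B3LYP-D3(BJ)/def2-SVP in the gas phase.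

The blind forecast of 24.5 kcal/mol for the barrier in electronic energy above the separated molecules at ωB97M-V/def2-TZVP//B3LYP-D3(BJ)/def2-SVP in the gas phase was 2.6 kcal/mol too high.

Now walk through the kinds of energy. Put in zero-point energy and you have a 23.3 kcal/mol barrier in electronic energy with zero-point energy above the separated molecules at ωB97M-V/def2-TZVP//B3LYP-D3(BJ)/def2-SVP in the gas phase. For enthalpy, the saddle point stands at a 22.5 kcal/mol barrier in enthalpy above the separated molecules at ωB97M-V/def2-TZVP//B3LYP-D3(BJ)/def2-SVP in the gas phase. And free energy? The climb comes out as a 37.0 kcal/mol barrier in free energy (harmonic, 1 atm) above the separated molecules at ωB97M-V/def2-TZVP//B3LYP-D3(BJ)/def2-SVP in the gas phase.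

The treatment of low modes after Grimme places each vibration's entropy between that of a harmonic oscillator and that of a free rotor, closer to the rotor the softer the vibration, and leaves zero-point energy and enthalpy harmonic. With that treatment you get a 37.6 kcal/mol barrier in free energy (low modes after Grimme, 1 atm) above the separated molecules at ωB97M-V/def2-TZVP//B3LYP-D3(BJ)/def2-SVP in the gas phase. The standard state is the final choice: the harmonic route gives a 35.1 kcal/mol barrier in free energy (harmonic, 1 M) above the separated molecules at ωB97M-V/def2-TZVP//B3LYP-D3(BJ)/def2-SVP in the gas phase, and the low-mode route gives a 35.7 kcal/mol barrier in free energy (low modes after Grimme, 1 M) above the separated molecules at ωB97M-V/def2-TZVP//B3LYP-D3(BJ)/def2-SVP in the gas phase.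

From where do you count? Another starting point gives you a 23.4 kcal/mol barrier in electronic energy above the complex of the two partners at ωB97M-V/def2-TZVP//B3LYP-D3(BJ)/def2-SVP in the gas phase. In free energy, the same complex gives a 29.4 kcal/mol barrier in free energy (harmonic, 1 atm) above the complex of the two partners at ωB97M-V/def2-TZVP//B3LYP-D3(BJ)/def2-SVP in the gas phase. The low-mode treatment brings a 27.4 kcal/mol barrier in free energy (low modes after Grimme, 1 atm) above the complex of the two partners at ωB97M-V/def2-TZVP//B3LYP-D3(BJ)/def2-SVP in the gas phase. Counted from the complex of the two partners the barrier in electronic energy at B3LYP-D3(BJ)/def2-SVP in the gas phase is 4.1 kcal/mol higher than counted from the separated molecules. The depth of the complex is no sharp number here: in a double-zeta basis close partners borrow each other's basis functions, and that lowers both the complex and the transition state by a few kcal/mol against the separated molecules.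

Where does the step lead? The path has a -38.2 kcal/mol reaction energy in electronic energy between the minima at the two ends of the path at ωB97M-V/def2-TZVP//B3LYP-D3(BJ)/def2-SVP in the gas phase. The geometry method gives a -33.4 kcal/mol reaction energy in electronic energy between the minima at the two ends of the path at B3LYP-D3(BJ)/def2-SVP in the gas phase. The two sides show a -40.0 kcal/mol reaction energy in electronic energy between the separate, relaxed molecules of the two sides at ωB97M-V/def2-TZVP//B3LYP-D3(BJ)/def2-SVP in the gas phase. The blind forecast of -38.0 kcal/mol for the reaction energy in electronic energy between the separate, relaxed molecules of the two sides at ωB97M-V/def2-TZVP//B3LYP-D3(BJ)/def2-SVP in the gas phase was 2.0 kcal/mol too high, which counts as a hit.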